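Question: in the step `[O:4]=[CH:7][NH:1][CH3:6]>>[H]/[N:1]=[CH:7]/[O:4][CH3:6]`, what has to change, and what barrier does the calculation give for it? C6-O4 has to be made and C6-N1 has to be broken. The bonds that change in this step: a carbon-oxygen bond forms, a carbon-nitrogen bond breaks, a carbon-nitrogen single bond becomes a double bond and a carbon-oxygen double bond becomes a single bond; the members of its class, steps that start from one molecule, drawn from two public data sets and recomputed here, share this pattern. For the class it counts which bonds change and which of them share an atom, nothing else in the molecule; no member has more than 10 non-hydrogen atoms. The reactant is a formamide: C7 carries one hydrogen, a double bond to O4 and a single bond to N1. N1 carries one hydrogen and the methyl carbon C6, and C6 carries three hydrogens. O4 is bonded to C7 alone. These four heavy atoms are the whole skeleton of the molecule, and each of them is a reacting atom. Both structures are drawn neutral, with no formal charge on any atom. The methyl group is the group that changes its place: C6 leaves N1 and attaches to O4, which stands two bonds from N1 through C7. At the saddle point C6, N1, C7 and O4 form a ring of four atoms. In the same step N1-C7 rises to a double bond and C7-O4 drops to a single bond. The product is an imidate: new in it are the C6-O4 bond, which gives O4 the methyl group, and the N1-C7 double bond, which leaves N1 with its hydrogen as its one substituent. The drawing sets that hydrogen trans to O4 across the double bond. Both barriers are electronic energies in the gas phase, counted from the minimum at the reactant end of the path, on geometries from B3LYP-D3(BJ)/def2-SVP. At B3LYP/def2-SVP this step's barrier is 75.1 kcal/mol, at B3LYP-D3(BJ)/def2-SVP 74.7 kcal/mol: a move by -0.4 kcal/mol. That move has a median of +0.3 kcal/mol in its class (122 steps computed alike) and runs from -0.5 kcal/mol to +1.0 kcal/mol in eight of ten: this step lies inside that span. In the median the class hardly moves, by +0.3 kcal/mol: what matters is the allowance; for a next step of this class computed alike, add the class's median to its barrier at B3LYP/def2-SVP and allow 0.8 kcal/mol either way for the barrier at B3LYP-D3(BJ)/def2-SVP: it held in eight of ten or more of these steps. With nothing added this step's barriers at B3LYP/def2-SVP and at B3LYP-D3(BJ)/def2-SVP lie 0.4 kcal/mol apart; adding the median gives 75.4 kcal/mol and leaves 0.7 kcal/mol: within the allowance; on this step the median added makes the miss larger, not smaller. This step belongs to the 122 steps counted.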